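Start at the reactant end of the path, before any bond has started to change. Two separate molecules lie there, and the whole step as drawn runs `O=c1o[cH:9][cH:1][cH:6][c:7]1C(F)(F)F.CS[C:2]#[C:8]C>>CS[C:2]1=[C:8](C)[C@:7]2(C(F)(F)F)C(=O)O[C@H:9]1[CH:1]=[CH:6]2`. On the left stands the pyrone `O=c1occcc1C(F)(F)F`, and beside it the alkyne `CC#CSC`. The step drawn here, read from left to right, is a Diels-Alder reaction of a 2-pyrone with an alkyne.

Now the atoms, for my own later use. The pyrone is a six-membered ring made of one ring oxygen, the carbonyl carbon and four further carbons. Going round from the ring oxygen, the ring runs C9, C1, C6, C7, and the carbonyl carbon closes it. C9 carries a hydrogen and is bonded to the ring oxygen. C1 and C6 each carry a hydrogen. C7 carries the trifluoromethyl group and is bonded to the carbonyl carbon. The reacting stretch of the pyrone is C9, C1, C6, C7, with C9 and C7 as its two ends, and the ring oxygen and the carbonyl carbon are the ring neighbours of those ends.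

On the alkyne, C2 and C8 share the triple bond. C2 carries a sulfur that bears a methyl group, and C8 carries a methyl group of its own.

Two bonds form: C7-C8 and C9-C2. So the carbon with the trifluoromethyl group meets the alkyne carbon with the methyl group, and the carbon beside the ring oxygen meets the alkyne carbon with the sulfur. No bond breaks. The others change order: C6-C1 rises to a double bond, C7-C6 drops to a single bond, and C1-C9 drops to a single bond. C8-C2, triple in the alkyne, is double in the product.

In the product, C7 and C9 are ring-junction carbons linked three ways: through C8 and C2, through C6 and C1, and through the carbonyl carbon and the ring oxygen. C7 has four single bonds, one of them to the trifluoromethyl group, and C9 keeps its hydrogen. Every atom of the two molecules stays in the product.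

At B3LYP-D3(BJ)/def2-SVP in the gas phase: electronic energies, counted from the complex of the two partners; a bond's progress is the share made of its change in Wiberg bond order between the path's two ends. The barrier comes to 26.8 kcal/mol, the reaction energy to -26.3 kcal/mol. The saddle point in numbers: C7-C8 2.45 Å (bond order 0.25) and C9-C2 2.09 Å (bond order 0.40). The 234 steps of its class, computed alike, have a median of 33% for how far the two forming bonds have come at the saddle point, and eight of ten lie between 31% and 35%; here it is 33% on the mean: this step lies inside that span. Up to a reaction energy of -32.0 kcal/mol, their median, these steps make up the more downhill half, with saddle points at a median of 32%; the other half at 34%: in this class the bonds have come less far at the saddle points of the more downhill steps; this step is of the less downhill half. Three classes, computed alike and ordered by their median reaction energies, each with that median and, behind it, the median of how far the bonds have come at its saddle points: a [4+2] cycloaddition of an alpha-oxoketene with an alkyne to a 4H-pyran-4-one, 286 steps: -58.4 kcal/mol, 24%; this step's class, 234 steps: -32.0 kcal/mol, 33%; a 1,3-dipolar cycloaddition of nitrous oxide to an alkene, 77 steps: +0.9 kcal/mol, 42%. In this step's class the bonds have come within 2 points of the class's median in eight of ten or more of the steps: so much to allow for on a next step of the class; less far the more downhill that next step is. At the more reliable ωB97M-V/def2-TZVP the median reaction energy for the 1,3-dipolar cycloaddition of nitrous oxide to an alkene would be about -5 kcal/mol in place of +0.9 kcal/mol, so over half of the steps counted for it are downhill, not uphill.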